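What the forecaster could see were the structures and the bonds that change; what it could not see was any number of the calculation. The step as drawn is `[H]/N=[CH:7]/[CH:3](C)/[C:6](N)=[C:1](\C)N>>[H]/N=[CH:7]/[C:1](C)(N)/[C:6](N)=[CH:3]\C`.

What happens in it can be read off the drawing. C3, C6 and C1 make a three-carbon frame, and C3 and C1 each carry a methyl group, while C6 and C1 each carry an amino group. The imine carbon C7 sits on C3 in the reactant and on C1 in the product. So C3-C7 breaks and C1-C7 forms. C6-C1 drops to a single bond, and C3-C6 rises to a double bond.

How hard should such a shift be? The forecaster judged a concerted shift of carbon across an allylic frame to be intrinsically difficult. It reasoned that the migrating carbon could not keep good overlap with both ends of the frame at once. The forecaster thought the amino groups should ease that difficulty. It reasoned that the frame could take on positive character at its ends. It expected the imine nitrogen to accept the matching negative charge.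

What should the transition state look like? The forecaster pictured a polarized, bridged structure with C7 over the frame and roughly equidistant from C3 and C1. It inferred from that picture a length for each partial bond. The forecaster judged the two ends of the step to be roughly balanced in energy. It concluded that the transition state should be central. The forecaster reasoned that the barrier would come from a formal forbiddenness tempered by strong stabilization from the substituents.

How long are the two partial bonds at the saddle point? For the breaking bond the optimised structures have a C3-C7 distance of 1.52 Å at the reactant end of the path and a C3-C7 distance of 1.70 Å at the transition state. The forecast of 2.15 Å for C3-C7 is 0.45 Å longer than the calculated value. The forming bond appears in the calculation with a C1-C7 distance of 1.77 Å. The forecast of 2.25 Å for C1-C7 is 0.48 Å longer than the calculated value. The new bond settles at a C1-C7 distance of 1.53 Å at the product end of the path.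

How far have the bonds come at that point? By bond order is meant the Wiberg bond order in the IAO basis, by charge the IAO charge. The two bonds to C7 show a C1-C7 bond order of 0.62 at the transition state and a C3-C7 bond order of 0.71. Within the frame the same structure has a C3-C6 bond order of 1.08 and a C6-C1 bond order of 1.02. In terms of progress, C1-C7 has covered 64% of the way to its product bond order, while C3-C7 has covered 28% of the way to its product bond order. C1-C7 is further along than C3-C7 at the transition state. The path has a single stage. The two forming and breaking bonds have made 46% of their change in bond order on average at the transition state. The blind forecast that the transition state would be central holds: the saddle point is central.

What remains is the energy of the step. The level is B3LYP-D3(BJ)/def2-SVP in the gas phase and the energies are given in electronic energy, unless something else is named; a barrier is counted from the minimum at the reactant end of the path. For the two ends of the shift the calculation has a reaction energy in electronic energy between the minima at the two ends of the path at B3LYP-D3(BJ)/def2-SVP in the gas phase that comes to -1.3 kcal/mol.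

And the passage over the saddle point? Moving C7 from C3 to C1 comes with a barrier in electronic energy above the minimum at the reactant end of the path at B3LYP-D3(BJ)/def2-SVP in the gas phase that comes to 53.3 kcal/mol. The blind forecast of 38.0 kcal/mol for the barrier in electronic energy above the minimum at the reactant end of the path at B3LYP-D3(BJ)/def2-SVP in the gas phase lies 15.3 kcal/mol under the calculated value.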